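`C=[CH:8][C:3](O)(N(C)N)[OH:6]`

Notes on this one: C3 carries two hydroxyl groups, a nitrogen and a vinyl group, and C8 is the vinyl carbon joined to it. The step as drawn is `C=[CH:8][C:3](O)(N(C)N)[OH:6]>>C=[CH2:8].CN(N)[C:3](O)=[O:6]`. The steps classed with this one are steps that start from one molecule, taken from two public data sets and computed anew; they share one pattern of bonds with it: a carbon-hydrogen bond forms, a carbon-carbon bond breaks, a hydrogen-oxygen bond breaks and a carbon-oxygen single bond becomes a double bond. In the steps of one class the same bonds change and the same ones share an atom; the members have at most 10 non-hydrogen atoms. The reactant `C=[CH:8][C:3](O)([OH:6])N(C)N` is one neutral molecule. Of the two hydroxyl groups on C3, one is labelled, with O6 as its oxygen and H6 as its hydrogen; the other has no label. The nitrogen on C3 bears a methyl group and an amino group. C8 bears one hydrogen and a double bond to the methylene end of the vinyl group. O6-H6 breaks and C8-H6 forms, so H6 ends up on C8. C3-C8 breaks, and C3-O6 rises to a double bond. At the saddle point the reacting atoms C3, O6, H6 and C8 form a ring of four atoms. One molecule gives two. C8 now bears the former H6 where C3 stood, in ethene, `C=C`. C3 now bears a double bond to O6, along with the unlabelled hydroxyl group and the nitrogen, in the carbamic acid `CN(N)C(=O)O`. B3LYP-D3(BJ)/def2-SVP, gas phase, for energies, geometries and harmonic frequencies alike; in this class one molecule passes through the saddle point, and both barriers count from the minimum at the reactant end of the path. No vibration is ever at rest; what all of them keep at absolute zero is the zero-point energy, and its change enters the barrier. With zero-point energy the barrier of this step reads 53.5 kcal/mol, in electronic energy 58.0 kcal/mol: they differ by the correction, -4.5 kcal/mol. The class is counted over 191 steps: their median correction is -4.9 kcal/mol, and four in five of them fall between -5.7 kcal/mol and -3.9 kcal/mol; the step told here lies inside that range. Taking 4.9 kcal/mol off the electronic barrier of each of these steps gave the one with zero-point energy to within 1.0 kcal/mol in at least four cases in five: the margin to keep. The rule's answer for this step is 53.1 kcal/mol, the calculated barrier 53.5 kcal/mol; they part by 0.4 kcal/mol: inside the margin.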